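`CC[c:5]1o[cH:3][cH:1][cH:6]1.COC(OC)[CH:8]=[O:2]`

The ethyl group sits on C5 of the furan ring and the dimethoxymethyl group sits on C8, the aldehyde carbon, in this step: `CC[c:5]1o[cH:3][cH:1][cH:6]1.COC(OC)[CH:8]=[O:2]>>CC[C@:5]12O[C@H:3]([CH:1]=[CH:6]1)[O:2][C@H:8]2C(OC)OC`. C3, on the other side of the ring oxygen, bears a hydrogen, and O2 is the aldehyde oxygen. C5-C8 and C3-O2 are the two new bonds. C8-O2 drops to a single bond, C5-C6 and C1-C3 drop to single bonds, and C6-C1 rises to a double bond. The step drawn here, read from left to right, is a hetero-Diels-Alder reaction of a diene with a heterodienophile. The reacting atoms form a ring of six atoms at the transition state, and the path taken here is the exo one.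

How hard should this be, judging from the drawing alone? The forecaster reasoned that a carbonyl group is a reluctant dienophile toward a neutral diene. It reasoned that furan would also have to give up the stabilization of its ring. The forecaster thought the acetal carbon on C8 would make the aldehyde a somewhat better dienophile. The forecaster expected a barrier above that of an ordinary activated alkene cycloaddition. The forecaster judged that the two new sigma bonds would be offset by the lost carbonyl pi bond and the lost ring stabilization. The forecaster expected the product side to lie slightly under the starting side.

Now the climb itself. Unless the sentence names something else, read every energy as electronic energy at ωB97M-V/def2-TZVP on geometries from B3LYP-D3(BJ)/def2-SVP in the gas phase and every barrier as measured from the separated molecules. The calculation gives a 21.0 kcal/mol barrier at ωB97M-V/def2-TZVP//B3LYP-D3(BJ)/def2-SVP in the gas phase, in electronic energy, above the separated molecules. The blind forecast of 27.0 kcal/mol for the barrier in electronic energy above the separated molecules at ωB97M-V/def2-TZVP//B3LYP-D3(BJ)/def2-SVP in the gas phase lies 6.0 kcal/mol over the calculated value.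

A chemist mixing two partners also has to ask where the count begins. The two molecules can sit together as a complex, and that minimum is a second starting point, with a 26.8 kcal/mol barrier at ωB97M-V/def2-TZVP//B3LYP-D3(BJ)/def2-SVP in the gas phase, in electronic energy, above the complex of the two partners. Counted from the complex of the two partners the barrier in electronic energy at B3LYP-D3(BJ)/def2-SVP in the gas phase is 7.7 kcal/mol higher than counted from the separated molecules. The depth of the complex is no sharp number here: in a double-zeta basis close partners borrow each other's basis functions, and that lowers both the complex and the transition state by a few kcal/mol against the separated molecules.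

The next question is what other levels make of the same structures. Level after level on the same structures (the saddle point and the minima on both sides, from B3LYP-D3(BJ)/def2-SVP), the barrier in electronic energy above the separated molecules in the gas phase reads 19.3 kcal/mol at B3LYP-D3(BJ)/def2-SVP, 18.4 kcal/mol at B3LYP-D3(BJ)/6-31G(d), 19.0 kcal/mol at PBE0-D3(BJ)/def2-TZVP, 22.6 kcal/mol at ωB97X-D/6-311+G(d,p) and 21.0 kcal/mol at ωB97M-V/def2-TZVP. Step by step, from B3LYP-D3(BJ)/def2-SVP to B3LYP-D3(BJ)/6-31G(d)//B3LYP-D3(BJ)/def2-SVP the barrier, counted from the separated molecules, moves by 0.9 kcal/mol: the two values count as about the same; both barriers are in electronic energy in the gas phase. In the second comparison, from B3LYP-D3(BJ)/def2-SVP to PBE0-D3(BJ)/def2-TZVP//B3LYP-D3(BJ)/def2-SVP the barrier, counted from the separated molecules, moves by 0.3 kcal/mol: the two values count as about the same; both barriers are in electronic energy in the gas phase. In the third, from B3LYP-D3(BJ)/def2-SVP to ωB97X-D/6-311+G(d,p)//B3LYP-D3(BJ)/def2-SVP the barrier, counted from the separated molecules, rises by 3.3 kcal/mol; both barriers are in electronic energy in the gas phase.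

Solvent comes last among the settings. At B3LYP-D3(BJ)/def2-SVP, in electronic energy, a conductor-like polarizable continuum model of acetonitrile in place of the gas phase moves the barrier, counted from the separated molecules, by 0.4 kcal/mol: the two values count as about the same; at B3LYP-D3(BJ)/def2-SVP, in electronic energy, the SMD (solvation model based on density) continuum model of acetonitrile in place of the gas phase moves the barrier, counted from the separated molecules, by 0.3 kcal/mol: the two values count as about the same. Next, at B3LYP-D3(BJ)/def2-SVP, in electronic energy, a conductor-like polarizable continuum model of toluene in place of the gas phase moves the barrier, counted from the separated molecules, by 0.2 kcal/mol: the two values count as about the same; at B3LYP-D3(BJ)/def2-SVP, in electronic energy, the SMD (solvation model based on density) continuum model of toluene in place of the gas phase moves the barrier, counted from the separated molecules, by 0.7 kcal/mol: the two values count as about the same.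

That leaves the question of where the step leads. The two sides differ by a reaction energy of -2.3 kcal/mol at ωB97M-V/def2-TZVP//B3LYP-D3(BJ)/def2-SVP in the gas phase, in electronic energy, between the separate, relaxed molecules of the two sides. The blind forecast of -3.0 kcal/mol for the reaction energy in electronic energy between the separate, relaxed molecules of the two sides at ωB97M-V/def2-TZVP//B3LYP-D3(BJ)/def2-SVP in the gas phase lies 0.7 kcal/mol under the calculated value and counts as a hit. The path shows a reaction energy of 2.3 kcal/mol at ωB97M-V/def2-TZVP//B3LYP-D3(BJ)/def2-SVP in the gas phase, in electronic energy, between the minima at the two ends of the path. The same minima give a reaction energy of 8.5 kcal/mol at B3LYP-D3(BJ)/def2-SVP in the gas phase, in electronic energy, between the minima at the two ends of the path.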